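Take `CO[C:1]1=[CH:7]C[CH:5]=[CH:2]1.FC(F)C[CH:3]=[O:9]>>CO[C:1]1=[CH:2][C@@H:5]2C[C@H:7]1[C@H:3](CC(F)F)[O:9]2` and ask which bonds have to be made and broken. C7-C3 forms and C5-O9 forms, and no pair of atoms comes apart. In the same drawing, C7-C1 drops to a single bond, C2-C5 drops to a single bond, C3-O9 drops to a single bond, and C1-C2 rises to a double bond. The step drawn here, read from left to right, is a hetero-Diels-Alder reaction of a diene with a heterodienophile. The diene is a five-membered ring with a methoxy group on C1 and a methylene between C5 and C7. The aldehyde carbon C3 carries a chain that ends in a difluoromethyl group, and O9 is its oxygen. In the product that methylene bridges C5 and C7, and the pair C3 and O9 forms another bridge between them. The transition state is endo, and its reacting atoms form a ring of six atoms: C7, C1, C2, C5, O9 and C3.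

What does that leave open? How high is the saddle point above the two molecules? Does one number describe it, or does the number move with the method? Does a surrounding medium change it? And where, in energy, does the path end?

A height means nothing until its terms are fixed: energies are given in electronic energy at ωB97M-V/def2-TZVP//B3LYP-D3(BJ)/def2-SVP in the gas phase and a barrier is counted from the separated molecules, unless something else is named. The saddle point then presents a barrier of 14.3 kcal/mol in electronic energy above the separated molecules at ωB97M-V/def2-TZVP//B3LYP-D3(BJ)/def2-SVP in the gas phase.

Is that figure a property of the saddle point alone? A sceptic holds the structures still and asks what each method makes of them. Level after level on the same structures (the saddle point and the minima on both sides, from B3LYP-D3(BJ)/def2-SVP), the barrier in electronic energy above the separated molecules in the gas phase reads 10.8 kcal/mol at B3LYP-D3(BJ)/def2-SVP, 8.2 kcal/mol at PBE0-D3(BJ)/def2-SVP, 13.2 kcal/mol at ωB97X-D/def2-SVP and 14.3 kcal/mol at ωB97M-V/def2-TZVP. Each figure also needs a reference, and the plain one is the level that supplied the geometries. Against that reference, going from B3LYP-D3(BJ)/def2-SVP to PBE0-D3(BJ)/def2-SVP//B3LYP-D3(BJ)/def2-SVP, in electronic energy in the gas phase, lowers the barrier, counted from the separated molecules, by 2.6 kcal/mol. With the same reference, going from B3LYP-D3(BJ)/def2-SVP to ωB97X-D/def2-SVP//B3LYP-D3(BJ)/def2-SVP, in electronic energy in the gas phase, raises the barrier, counted from the separated molecules, by 2.4 kcal/mol.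

What does a surrounding medium do? Two media have to be examined, each in two continuum models. At B3LYP-D3(BJ)/def2-SVP, in electronic energy, a conductor-like polarizable continuum model of acetonitrile in place of the gas phase moves the barrier, counted from the separated molecules, by 0.2 kcal/mol: the two values count as about the same. For the second model of that medium, at B3LYP-D3(BJ)/def2-SVP, in electronic energy, the SMD (solvation model based on density) continuum model of acetonitrile in place of the gas phase moves the barrier, counted from the separated molecules, by 0.8 kcal/mol: the two values count as about the same. Now the other medium. At B3LYP-D3(BJ)/def2-SVP, in electronic energy, a conductor-like polarizable continuum model of toluene in place of the gas phase moves the barrier, counted from the separated molecules, by 0.1 kcal/mol: the two values count as about the same. Its second model remains: at B3LYP-D3(BJ)/def2-SVP, in electronic energy, the SMD (solvation model based on density) continuum model of toluene in place of the gas phase moves the barrier, counted from the separated molecules, by 0.9 kcal/mol: the two values count as about the same.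

One question is left, and it concerns the far end of the path. The step shows a reaction energy that comes to -10.5 kcal/mol in electronic energy between the minima at the two ends of the path at B3LYP-D3(BJ)/def2-SVP in the gas phase. The path ends with a reaction energy that comes to -15.0 kcal/mol in electronic energy between the minima at the two ends of the path at ωB97M-V/def2-TZVP//B3LYP-D3(BJ)/def2-SVP in the gas phase.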